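On the board stand two small molecules, and we begin with the groups on and beside the atoms that react: `C[C:6]#[CH:3].C[C:7](=[O:1])[C:9](C)=[CH2:4]>>C[C:6]1=[CH:3][O:1][C:7]2(C)[CH2:4][C:9]12C`. In the alkyne, C6 carries a methyl group and C3 carries only its hydrogen. In the other partner, C7 is the carbonyl carbon, double-bonded to O1, and it carries a methyl group. Beside it stands C9, which has a methyl group of its own and holds the terminal methylene C4 by a double bond. So every reacting carbon except C3 and C4 bears a methyl group.

Now we read across the arrow. Three bonds form: C7-C4, C9-C6 and O1-C3. C9-C4 drops to a single bond. C7-O1 drops to a single bond. C6-C3 is a triple bond on the left and a double bond on the right. On the right, C6, C3, O1, C7 and C9 make a five-membered ring, and C7, C4 and C9 make a three-membered ring. The two rings share C7 and C9. At the transition state the reacting atoms form a ring of six atoms.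

Let us set down what a forecaster expected from these structures alone. The forecaster pictured the alkyne adding across O1 and C9. That addition alone would leave C7 and C4 as a radical-like pair. The forecaster concluded that no orbital pairing would let all three bonds grow in step. C7-C4 should then close afterwards on the downhill slope, and the forecaster expected two stages through one saddle. Within the first pair, the forecaster expected C9-C6 to lead O1-C3. The forecaster reasoned that a carbon-carbon bond would develop earlier than the oxygen-carbon bond. The forecaster also reasoned that O1 would be a poor nucleophile toward this alkyne. The forecaster argued that losing the carbonyl pi bond and an alkyne pi bond should make the barrier very high. The saddle should come late with the ring through O1 nearly closed and a geometry nearer the product than the separated partners.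

Now we turn to the calculation. Barriers are counted from the complex of the two partners; unless something else is named they are given in electronic energy, in the gas phase, at B3LYP-D3(BJ)/def2-SVP. Throughout, by bond order is meant the Wiberg bond order in the IAO basis.

We put three distances on the board, C7-C4, C9-C6 and O1-C3, and beside them the energy. 4% into the stretch of the path in which the bonds change, the electronic energy at B3LYP-D3(BJ)/def2-SVP in the gas phase stands at 31.6 kcal/mol above the complex of the two partners; C7-C4 is 2.39 Å long (bond order 0.04), C9-C6 is 2.30 Å long (0.12), O1-C3 is 2.30 Å long (0.06).

Where does the saddle lie on this stretch? The transition state comes at 37% of the stretch of the path in which the bonds change. For its position, the blind forecast that the transition state would be late does not hold: judged by how far the bond changes have come, the transition state is early.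

And how high does it stand? The calculation gives a 49.9 kcal/mol barrier in electronic energy above the complex of the two partners at B3LYP-D3(BJ)/def2-SVP in the gas phase. Beside it stands a 56.9 kcal/mol barrier in electronic energy above the complex of the two partners at ωB97M-V/def2-TZVP//B3LYP-D3(BJ)/def2-SVP in the gas phase. On the height, the blind forecast of 42.0 kcal/mol for the barrier in electronic energy above the complex of the two partners at B3LYP-D3(BJ)/def2-SVP in the gas phase came out 7.9 kcal/mol too low.

Next comes the sequence of the bonds. Do they change all at once or one after another? We mark the midpoint of each change on the board. C9-C6 reaches half of its change at 32% of the stretch of the path in which the bonds change, O1-C3 reaches half of its change at 49% of that stretch, and C7-C4 reaches half of its change at 57% of that stretch. Along the path C7-C4 lags behind C9-C6. The blind forecast that C9-C6 would change before O1-C3 along the path holds: along the path C9-C6 changes before O1-C3.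

What about the transition state itself? C9-C6 is further along than O1-C3 at the transition state, and at the transition state, C9-C6 is further along than C7-C4.

How many stages does the path run in? The blind forecast that the path would run in two stages does not hold: the path runs in one stage.

Now we go past the saddle and read the same three distances again. 74% into the stretch of the path in which the bonds change, the electronic energy at B3LYP-D3(BJ)/def2-SVP in the gas phase stands at 19.1 kcal/mol above the complex of the two partners; C7-C4 is 2.11 Å long (bond order 0.69), C9-C6 is 1.53 Å long (0.94), O1-C3 is 1.56 Å long (0.90). The point at 74% of that stretch is not the path's end: its energy stands 49.3 kcal/mol above the minimum at the product end of the path. The step has a reaction energy in electronic energy between the minima at the two ends of the path at B3LYP-D3(BJ)/def2-SVP in the gas phase that comes to -30.2 kcal/mol.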